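The job in `CC(C)=[C:5](O)[O:1][CH:3]=[CH2:4]>>CC(C)=[C:5](O)[CH2:4][CH:3]=[O:1]` is to make C5-C4 and break C5-O1. This step is classed by the bonds that change in it: a carbon-carbon bond forms, a carbon-oxygen bond breaks, a carbon-oxygen single bond becomes a double bond and a carbon-carbon double bond becomes a single bond; the other members are steps that start from one molecule, taken from a public data set and computed anew, that share this pattern. Membership goes by the changing bonds and by which of them share an atom, not by what else the molecule bears; the largest member has 10 non-hydrogen atoms. The reactant is a single open chain with oxygen O1 in the middle of it. On one side O1 holds C3, a carbon with one hydrogen, and C3 is double-bonded to C4, an end carbon with two hydrogens: that side is a vinyl group. On the other side O1 holds C5, which also bears a hydroxyl group and is double-bonded to a carbon carrying two methyl groups. Four atoms do the work: C5, O1, C3 and C4. At the saddle point these reacting atoms form a ring of four atoms. C3-O1 rises to a double bond and C3-C4 drops to a single bond. The product is an open chain as well. What is new in it is an aldehyde group, with C3 holding O1 by a double bond and keeping its one hydrogen. C4 is now a methylene link between C3 and C5, and C5 bears C4 where O1 stood. Counted from the minimum at the reactant end of the path: electronic energies, gas phase, geometries from B3LYP-D3(BJ)/def2-SVP throughout. This step's barrier reads 68.9 kcal/mol at B3LYP-D3(BJ)/def2-SVP and 72.0 kcal/mol at ωB97M-V/def2-TZVP, a move by +3.1 kcal/mol. The class's own record, 82 steps computed alike: a median move of +1.4 kcal/mol, eight of ten from -0.2 kcal/mol to +2.8 kcal/mol: this step lies over the upper end of that span. The class's median move, +1.4 kcal/mol, is smaller than the allowance, so it is the allowance that counts; for a next step of this class computed alike, add the class's median to its barrier at B3LYP-D3(BJ)/def2-SVP and allow 1.6 kcal/mol either way for the barrier at ωB97M-V/def2-TZVP: in the class itself that held for eight of ten or more of the steps. Left as it stands, this step's 68.9 kcal/mol at B3LYP-D3(BJ)/def2-SVP lies 3.1 kcal/mol from its barrier at ωB97M-V/def2-TZVP; the class's median added gives a sum of 70.3 kcal/mol, 1.7 kcal/mol away: outside the allowance. This step is itself among the 82 steps counted.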